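`COC(=O)[CH:8]=[N+:3]=[N-:1].CCO[C:9]#[CH:7]>>CCO[C:9]1=[CH:7][N:1]=[N:3][C@H:8]1C(=O)OC`

`C[CH:8]=[N+:3]=[N-:1].CCO[C:9]#[CH:7]>>CCO[C:9]1=[CH:7][N:1]=[N:3][C@@H:8]1C`

Read from left to right, both reactions drawn here are of one class: each is a 1,3-dipolar cycloaddition of a diazo compound to an alkyne.

The alkyne is the same in both reactions: an ethoxy group on C9, a triple bond C9-C7, and one hydrogen on C7. The diazo unit is the same as well: a chain of C8, N3 and N1, with the positive charge drawn on N3, the negative charge on N1, and one hydrogen on C8. In each reaction two bonds form, C8-C9 and N1-C7. The diazo carbon C8 joins the alkyne carbon that bears the ethoxy group, and the end nitrogen N1 joins the alkyne carbon that bears the hydrogen. No bond breaks outright. C8-N3 drops to a single bond, and C9-C7 drops to a double bond. The one thing changed from one reaction to the other is the group on C8. In the methoxycarbonyl member C8 carries an ester group, and in the methyl member it carries a methyl group. Either way, the group sits directly on C8, an atom that gains a bond. Each product is a ring of five atoms, running C8, C9, C7, N1, N3 and back to C8, with N3-N1 drawn double. The ethoxy group stays on C9, and C8 ends up as a saturated ring carbon bearing its hydrogen and the changed group.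

Both levels use one set of geometries, optimised at B3LYP-D3(BJ)/def2-SVP; electronic energy and the gas phase apply to every barrier here; two barriers that lie 1.0 kcal/mol or less apart count as too close to call; the zero of both barriers is the separated molecules.

The methoxycarbonyl member comes to a barrier of 15.5 kcal/mol at B3LYP-D3(BJ)/def2-SVP, the methyl member to one of 9.6 kcal/mol; the gap is 5.9 kcal/mol, and the lower barrier is the methyl member's.

The methoxycarbonyl member's barrier stands at 18.6 kcal/mol and the methyl member's at 11.9 kcal/mol at B3LYP-D3(BJ)/def2-TZVP: the methyl member has the lower barrier, by 6.7 kcal/mol.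

The barriers move by +3.1 kcal/mol for the methoxycarbonyl member and by +2.3 kcal/mol for the methyl member between B3LYP-D3(BJ)/def2-SVP and B3LYP-D3(BJ)/def2-TZVP; the methyl member's barrier less the methoxycarbonyl member's makes a gap of -5.9 kcal/mol before the change and of -6.7 kcal/mol after, a move of 0.8 kcal/mol.

Over 327 counted pairs, made of 313 reactions of this class, a gap moves by 0.4 kcal/mol in the median where a barrier moves by 2.4 kcal/mol (sizes alone), and by 1.0 kcal/mol or less in eight pairs of ten; where the gap is called at B3LYP-D3(BJ)/def2-SVP, in 226 pairs, the order holds at B3LYP-D3(BJ)/def2-TZVP in 201, turns in 1 and is too close to call in 24; the count takes in this pair too.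

As for a further pair of this class, the gap at B3LYP-D3(BJ)/def2-TZVP is usually found within 1.0 kcal/mol of the gap at B3LYP-D3(BJ)/def2-SVP; a barrier by itself moves by 2.4 kcal/mol in the median, at least twice as far as a gap (0.4 kcal/mol); how true either level is lies outside these numbers.

This pair's gap moves by 0.8 kcal/mol, within the allowance of 1.0 kcal/mol; the methyl member has the lower barrier at B3LYP-D3(BJ)/def2-SVP and at B3LYP-D3(BJ)/def2-TZVP alike: the order holds.

How often such an estimate holds was counted on some computed cases of the class; for further cases it may hold less often.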